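In `COC(OC)[C:4]1=[C:8](C)[CH2:2][S:3](=O)(=O)[CH2:5]1>>COC(OC)[C:4]([C:8](C)=[CH2:2])=[CH2:5].O=[S:3]=O`, the bonds that have to be broken are C2-S3 and C5-S3. As drawn, from left to right, this step is a cheletropic loss of sulfur dioxide from a 3-sulfolene to a diene. The left side holds one molecule, `COC(OC)[C:4]1=[C:8](C)[CH2:2][S:3](=O)(=O)[CH2:5]1`, a five-membered ring built from C2, S3, C5, C4 and C8. S3 is the one ring atom that is not carbon, and it carries two oxygen atoms, each doubly bonded to it. C2 and C5 are the two carbons bonded to S3, and each of them bears two hydrogen atoms. The ring double bond joins C4 and C8. C8 carries a methyl group, while C4 carries a carbon that bears one hydrogen atom and two methoxy groups. The neighbours of the two reacting methylene carbons therefore differ: C2 is bonded to the methyl-bearing C8, and C5 to C4 with its dimethoxymethyl group. The right side holds two molecules. One is sulfur dioxide, `O=[S:3]=O`, made up of S3 and its two oxygen atoms. The other is the open-chain diene `[CH2:2]=[C:8](C)[C:4](=[CH2:5])C(OC)OC`, with C2 and C5 as its methylene ends. C2-C8 rises to a double bond, C4-C5 rises to a double bond, and C8-C4 drops to a single bond. A reaction energy is the difference between the separate, relaxed molecules of the two sides; the comparison is of electronic energies in the gas phase; the geometries come from B3LYP-D3(BJ)/def2-SVP and stay the same at both levels. The reaction energy of this step is 3.9 kcal/mol at B3LYP/def2-SVP, 11.1 kcal/mol at B3LYP-D3(BJ)/def2-SVP: the reaction energy shifts by +7.2 kcal/mol. For this class (493 counted steps), the median shift is +7.6 kcal/mol, with eight of ten between +6.3 kcal/mol and +10.1 kcal/mol; this step is among those counted and lies inside that span. On a further step of the class, add 7.6 kcal/mol to its reaction energy at B3LYP/def2-SVP to estimate the one at B3LYP-D3(BJ)/def2-SVP, give or take 2.5 kcal/mol (how far the span above reaches from its median); it is the shift's spread that the margin measures: how near either level comes to the true value is another matter. Applied to this step, the rule turns 3.9 kcal/mol into 11.5 kcal/mol (plus 7.6 kcal/mol), against 11.1 kcal/mol at B3LYP-D3(BJ)/def2-SVP, a gap of 0.4 kcal/mol, inside the margin. This step's reaction energy is better taken from ωB97M-V/def2-TZVP, which on the same geometries gives +19.2 kcal/mol.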